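Read the groups off the drawing first: `CO[c:5]1[cH:4][cH:9]oc(=O)[cH:7]1.C[C:8]#[C:1]Br>>CO[C:5]1=[CH:4][C@@H:9]2OC(=O)[C@H:7]1[C:1](Br)=[C:8]2C`. The six-membered ring carries a methoxy group on C5, and C5 is bonded to both C4 and C7. C7 bears a hydrogen and is bonded to the ring carbonyl carbon. C9 also bears a hydrogen and is bonded to the ring oxygen. On the alkyne, C1 bears the bromine and C8 the methyl group. Two bonds form, C7-C1 and C9-C8, and in the drawn product C5-C4 rises to a double bond, C5-C7 and C4-C9 drop to single bonds, and C1-C8 drops from a triple to a double bond.

The step drawn here, read from left to right, is a Diels-Alder reaction of a 2-pyrone with an alkyne.

The forecaster reasoned that two new bonds with none fully broken would mean a single transition state and no intermediate. It reasoned that the methoxy group on C5 would push density onto C7 and that C7 would be the most nucleophilic end of the diene. C9 should be the less reactive end. The forecaster expected the bromine-bearing C1 to be the electrophilic end of the alkyne. So C7-C1 should change before C9-C8, with C9-C8 closing later. The forecaster reasoned that disrupting the pyrone ring would cost energy and that neither partner would bring strong activation. From that it guessed a figure for the barrier. It guessed a central transition state because bond formation and the disruption of the ring should both be partly advanced.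

Now the calculation. What follows is electronic energy at B3LYP-D3(BJ)/def2-SVP in the gas phase wherever nothing else is named, with each barrier counted from the complex of the two partners. Alongside that, the bond orders are of Wiberg's kind, in the IAO basis and the charges are IAO charges.

Take the gaps C7-C1 and C9-C8: at 2% of the stretch of the path in which the bonds change the electronic energy at B3LYP-D3(BJ)/def2-SVP in the gas phase is 20.8 kcal/mol above the complex of the two partners, with C7-C1 at 2.63 Å (bond order 0.06), C9-C8 at 2.65 Å (0.05).

Where does the transition state lie? The transition state comes at 40% of the stretch of the path in which the bonds change. Look at the same two atom pairs there: at 40% of the stretch of the path in which the bonds change the electronic energy at B3LYP-D3(BJ)/def2-SVP in the gas phase is 31.9 kcal/mol above the complex of the two partners, with C7-C1 at 2.22 Å (bond order 0.33), C9-C8 at 2.26 Å (0.30). The blind forecast that the transition state would be central does not hold: judged by how far the bond changes have come at the transition state, 32% on average (under 40% early, over 60% late), the transition state is early; the per cent of the stretch says where it lies on the way, which is another measure.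

How high is the climb? The calculation gives a 35.4 kcal/mol barrier in electronic energy above the complex of the two partners at ωB97M-V/def2-TZVP//B3LYP-D3(BJ)/def2-SVP in the gas phase. The level of the geometry comes to a 31.9 kcal/mol barrier in electronic energy above the complex of the two partners at B3LYP-D3(BJ)/def2-SVP in the gas phase. The blind forecast of 26.0 kcal/mol for the barrier in electronic energy above the complex of the two partners at B3LYP-D3(BJ)/def2-SVP in the gas phase lies 5.9 kcal/mol under the calculated value.

Do the two new bonds change together or one after the other? The blind forecast that C7-C1 would change before C9-C8 along the path does not hold: along the path C7-C1 and C9-C8 change together. In the computed path, C7-C1 reaches half of its change at 52% of the stretch of the path in which the bonds change, and C9-C8 reaches half of its change at 53% of that stretch.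

On the shape of the path, the blind forecast that the path would run in one stage holds: the path runs in one stage.

At 40% of the stretch of the path in which the bonds change the path is not yet at its end: the energy there lies 58.7 kcal/mol above the minimum at the product end of the path. The step has a reaction energy of -26.8 kcal/mol in electronic energy between the minima at the two ends of the path at B3LYP-D3(BJ)/def2-SVP in the gas phase.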